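`Fc1ccccc1[C:4]#[N+:2][S-:1].COC[C:5]#[CH:8]>>COC[c:5]1[s:1][n:2][c:4](-c2ccccc2F)[cH:8]1`

`Fc1ccccc1[C:4]#[N+:2][S-:1].C1CC1[C:5]#[CH:8]>>Fc1ccccc1-[c:4]1[n:2][s:1][c:5](C2CC2)[cH:8]1`

As drawn, from left to right, either reaction is a 1,3-dipolar cycloaddition of a nitrile sulfide to an alkyne.

One group is changed between the two structures: the alkyne carbon C5 bears a methoxymethyl group in the methoxymethyl member and a cyclopropyl ring in the cyclopropyl member. In the methoxymethyl group, a methylene carbon joins C5 and carries an oxygen, and that oxygen carries a methyl group. The cyclopropyl group is a three-membered carbon ring joined to C5 through one of its ring carbons.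

The other partner is the same molecule in both reactions. It is a nitrile sulfide, a linear chain of C4, N2 and S1, with C4 triply bonded to N2. N2 has a formal positive charge and S1 a formal negative charge. C4 also carries a benzene ring with a fluorine on the ring carbon next to the point of attachment. In each alkyne, C5 is triply bonded to C8, the terminal carbon, which bears a hydrogen.

Both reactions make the same changes. C4-C8 forms and S1-C5 forms. C4-N2 drops to a double bond, and C8-C5 drops to a double bond. No bond breaks.

The changed group therefore sits directly on a reacting atom, C5, which gains the new bond to S1.

Each product is an isothiazole, a five-membered ring running S1, N2, C4, C8, C5. The fluorinated benzene ring stays on C4, the hydrogen stays on C8, and C5 keeps the methoxymethyl group or the cyclopropyl ring.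

Each structure is the one optimised at B3LYP-D3(BJ)/def2-SVP, whatever the level of its energy; two barriers that lie 1.0 kcal/mol or less apart count as too close to call; electronic energy and the gas phase apply to every barrier here; either member's barrier starts from the separated molecules.

At M06-2X/def2-TZVP the calculation gives 10.9 kcal/mol for the methoxymethyl member and 13.4 kcal/mol for the cyclopropyl member: the two lie 2.5 kcal/mol apart, and the methoxymethyl member has the lower barrier.

At ωB97M-V/def2-TZVP, the methoxymethyl member has a barrier of 9.1 kcal/mol and the cyclopropyl member one of 11.5 kcal/mol; the methoxymethyl member's is the lower by 2.4 kcal/mol.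

The methoxymethyl member's barrier moves by -1.8 kcal/mol from M06-2X/def2-TZVP to ωB97M-V/def2-TZVP, the cyclopropyl member's by -1.9 kcal/mol; the gap between the two, counted as the cyclopropyl member's barrier less the methoxymethyl member's, changes from +2.5 kcal/mol to +2.4 kcal/mol, by 0.1 kcal/mol.

With 394 pairs of 307 reactions of this class counted, the same change of level moves a barrier by 1.9 kcal/mol in the median and a pair's gap by 0.1 kcal/mol, sizes without sign; eight of ten gaps move by 0.4 kcal/mol or less; of the 146 pairs whose gap is called at M06-2X/def2-TZVP, the order at ωB97M-V/def2-TZVP is the same in 120, the reverse in none and too close to call in 26; the count takes in this pair too.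

When a further pair of the class is taken up, the gap at M06-2X/def2-TZVP stands for the gap at ωB97M-V/def2-TZVP, give or take 0.4 kcal/mol in eight cases of ten; against a gap's 0.1 kcal/mol, a barrier's own median move is 1.9 kcal/mol: twice as much or more; what is counted is what the change of level does to a pair's gap, not the error of either level.

Worked on this pair: a move of 0.1 kcal/mol, within the allowance of 0.4 kcal/mol; the pair's order holds: the methoxymethyl member has the lower barrier at M06-2X/def2-TZVP and at ωB97M-V/def2-TZVP.

How often such an estimate holds was counted on some computed cases of the class; for further cases it may hold less often.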